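What tells apart the two saddle points open to `C[C:4](=[O:5])[CH2:9][CH2:3][C:1](N)=O`, and which of its two channels has the lower barrier?

That is a good question to take slowly, and the drawings come before any number. Here is the reactant with its atoms labelled: `C[C:4](=O)[CH2:9][CH2:3][C:1](N)=O`. C4 is the carbonyl carbon that bears the methyl group, and O5 is its oxygen. C9 and C3 are the two methylene groups of the chain, with C9 bonded to C4 and C3 bonded to C1. C1 is the carbon of the amide group. The labels name the same atoms in both channels, though channel 2 leaves C9 unlabelled.

Channel 2 is drawn as `C[C:4](C[CH2:3][C:1](N)=O)=[O:5]>>C[C:4]1([O:5][C:1](N)=O)C[CH2:3]1`. Read it bond by bond: C4-C3 forms, C1-O5 forms, C3-C1 breaks, and C4-O5 drops to a single bond. In the product, C4, C3 and the methylene between them make a three-membered ring, and C1 is bonded to O5.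

Channel 1 is drawn as `C[C:4](=O)[CH2:9][CH2:3][C:1](N)=O>>[CH2:3]=[CH2:9].C[C:4](=O)[C:1](N)=O`. Here C1-C4 forms, C3-C1 breaks, C9-C4 breaks, and C3-C9 rises to a double bond. The product side holds two molecules, `C=C` and `CC(=O)C(N)=O`.

Now set the two side by side. C3-C1 breaks on both channels, and at each transition state the reacting atoms form a ring of four atoms. On channel 2 that ring holds C1, C3, C4 and O5; on channel 1 it holds C1, C3, C9 and C4. Three atoms are shared, and the fourth differs.

That leaves three things to ask. How far has each changing bond come at each saddle point? How high is each barrier? And what charge does C4, an atom of both rings, carry in each?

A word on the measures: the bond orders are of Wiberg's kind, in the IAO basis and the charges are IAO charges, at B3LYP-D3(BJ)/def2-SVP on the data set's geometries.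

Take channel 2, and its two new bonds: C4-C3 has made 45% of its change in bond order at the transition state of channel 2, and C1-O5 has made 41% of its change in bond order. On the bond that breaks there: C3-C1 has made 60% of its change in bond order.

Turn now to channel 1, and its one new bond: C1-C4 has made 53% of its change in bond order at the transition state of channel 1. On the two bonds that break there: C3-C1 has made 78% of its change in bond order, and C9-C4 has made 35% of its change in bond order.

Where does each saddle point stand between its two sides? The transition state is central in both channels.

Next come the energies. Energies are given in electronic energy at B3LYP-D3/TZVP in the gas phase, unless something else is named, and a barrier is counted from the reactant as the data set optimised it on its own. The energies are the RGD1 data set's own, at B3LYP-D3/TZVP; the set assigned each saddle point to its reaction with a trained classifier and reports no path followed from any of them at a DFT level; bond orders and charges are ours, at B3LYP-D3(BJ)/def2-SVP on the data set's geometries.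

What of the two product sides? In the calculation, the reaction energy in electronic energy at B3LYP-D3/TZVP in the gas phase (between the molecules of the two sides, each as the data set optimised it on its own) on channel 1, 28.2 kcal/mol, is higher than that on channel 2, 21.5 kcal/mol.

And how high are the saddle points themselves? Here the computed answer is that from channel 1 to channel 2 the barrier in electronic energy at B3LYP-D3/TZVP in the gas phase (above the reactant as the data set optimised it on its own) goes up by 6.6 kcal/mol, from 86.1 kcal/mol to 92.7 kcal/mol. Channel 1 has the lower barrier of the two channels told here.

Now look inside the two saddle points, one question at a time. Channel 1 breaks two bonds, and C9-C4 is the one to measure the others against: C1-C4 is further along than C9-C4 at the transition state of channel 1, and C3-C1 is further along than C9-C4 at the transition state of channel 1.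

What charges do the atoms of the shared breaking bond carry? Channel 2 shows 0.54 e on C1 at the transition state of channel 2 and -0.36 e on C3. Channel 1 shows 0.34 e on C1 at the transition state of channel 1 and -0.15 e on C3.

Each ring also has its own fourth atom. Channel 2 has -0.54 e on O5 at the transition state of channel 2, and channel 1 has -0.29 e on C9 at the transition state of channel 1.

That brings us to the third question, on C4. The charge on C4 at the transition state of channel 2, 0.39 e, is more positive than that at the transition state of channel 1, 0.31 e.

Does the charge on C4 at the transition state go along with the barrier in this pair?

In this pair the lower barrier in electronic energy at B3LYP-D3/TZVP in the gas phase goes with the less positive charge on C4 at the transition state.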